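Which bonds change in `C1CC([C:8]#[N+:1][N-:6][CH:3]=[CH2:5])C1>>C1CC([C:8]2=[N:1][N:6]=[CH:3][CH2:5]2)C1`, and how high is the barrier of this step?

One bond has to be made, C8-C5, and the list of bonds to be broken is empty: the atoms of the chain stay linked to the same neighbours, and C8-C5 joins the two ends of that chain. As drawn, from left to right, this step is a 1,5-electrocyclisation of an N-vinyl nitrile imine.

Start with the reactant and read along its chain. C8 carries the cyclobutyl group, a four-membered carbon ring, and is joined by a triple bond to N1. N1 bears a formal positive charge, and N6, bonded to it, bears a formal negative charge. N6 carries the vinyl group: C3, with one hydrogen, is attached to N6 and joined by a double bond to C5, a methylene end with two hydrogens. That makes a chain of five heavy atoms, C8, N1, N6, C3 and C5, with a carbon at each end.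

Now take the bonds along that chain. C8-N1 is a triple bond as drawn in the reactant and a double bond in the product. N6-C3 rises to a double bond. C3-C5 drops to a single bond. N6-N1 is drawn as a single bond on both sides.

The product is a neutral five-membered ring of C8, N1, N6, C3 and C5, closed by the new bond C8-C5. C8 bears the cyclobutyl group and the new bond to C5, C3 keeps its hydrogen, and C5 is a methylene group between C8 and C3.

Gas phase, electronic energies, barriers from the reactant at its lowest located minimum; the geometries come from B3LYP-D3(BJ)/def2-SVP. The barrier of this step: 19.2 kcal/mol at B3LYP/def2-SVP; 17.7 kcal/mol at B3LYP-D3(BJ)/def2-SVP; the move, -1.5 kcal/mol. Over 99 steps of the class, computed alike, that change has a median of -1.5 kcal/mol; its middle eight tenths run from -2.0 kcal/mol to -0.7 kcal/mol: this step lies inside that span. What to allow for on a next step of this class computed alike: 0.8 kcal/mol around the barrier at B3LYP/def2-SVP with the class's median added, as in eight of ten or more of these steps. For this step the sum is 17.7 kcal/mol and the barrier at B3LYP-D3(BJ)/def2-SVP 17.7 kcal/mol: 0.0 kcal/mol apart, within the allowance; with nothing added the two barriers lie 1.5 kcal/mol apart; this step is one of the 99 steps counted.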